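`O[CH:3]=[CH2:7].C[N:9](C)[C:4]#N`

Four atoms make up the ring at the saddle point of this step: N9, C3, C7 and C4. They belong to two molecules, joined in the reaction `O[CH:3]=[CH2:7].C[N:9](C)[C:4]#N>>C[N:9](C)[CH:3](O)[CH2:7][C:4]#N`.

What happens inside that ring? C4-C7 forms and N9-C3 forms. N9-C4 breaks, and C3-C7 drops to a single bond. The nitrogen N9 with its two methyl groups moves from the cyano carbon C4 to C3, the carbon that carries the hydroxyl group, and the cyano group moves onto the methylene end C7. Two bonds form and one breaks in the same step.

Where was this saddle point found? The saddle point and the minima on both sides were optimised at B3LYP-D3(BJ)/def2-SVP, and every other level is a single point on those geometries. That leaves two questions open. How much does the barrier differ from level to level? And what is its height at each of them?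

Throughout, energies are given in electronic energy at B3LYP-D3(BJ)/def2-SVP in the gas phase, unless something else is named, and a barrier is counted from the separated molecules.

Three other levels stand beside the geometry's own. Take the one with the same basis set. Going from B3LYP-D3(BJ)/def2-SVP to B3LYP/def2-SVP//B3LYP-D3(BJ)/def2-SVP, in electronic energy in the gas phase, raises the barrier, counted from the separated molecules, by 6.6 kcal/mol. The other two levels share a second basis set. Going from B3LYP-D3(BJ)/def2-SVP to M06-2X/def2-TZVP//B3LYP-D3(BJ)/def2-SVP, in electronic energy in the gas phase, raises the barrier, counted from the separated molecules, by 7.6 kcal/mol. The last of the three comes next. Going from B3LYP-D3(BJ)/def2-SVP to ωB97M-V/def2-TZVP//B3LYP-D3(BJ)/def2-SVP, in electronic energy in the gas phase, raises the barrier, counted from the separated molecules, by 6.5 kcal/mol.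

With the shifts settled, what is the height of the barrier at each level, taken in the same order? With the saddle point and the minima on both sides kept as optimised at B3LYP-D3(BJ)/def2-SVP, the barrier in electronic energy above the separated molecules in the gas phase comes to 42.1 kcal/mol at B3LYP-D3(BJ)/def2-SVP, 48.7 kcal/mol at B3LYP/def2-SVP, 49.8 kcal/mol at M06-2X/def2-TZVP and 48.6 kcal/mol at ωB97M-V/def2-TZVP.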